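`COC(=O)c1ccc([C:2]#[N+:8][CH-:5][C:6](C)=[CH2:1])cc1>>COC(=O)c1ccc([C:2]2=[N:8][CH:5]=[C:6](C)[CH2:1]2)cc1`

`C[C:6](=[CH2:1])[CH-:5][N+:8]#[C:2]C(F)F>>C[C:6]1=[CH:5][N:8]=[C:2](C(F)F)[CH2:1]1`

The pair shown is made of two reactions of a single class: from left to right as drawn, a 1,5-electrocyclisation of a C-vinyl nitrile ylide each time.

One group separates the two reactions: the substituent on C2, a 4-(methoxycarbonyl)phenyl group in the 4-(methoxycarbonyl)phenyl member and a difluoromethyl group in the difluoromethyl member.

The left-hand side of each member is an open chain. C2 carries the group and is triply bonded to N8, which bears a formal positive charge. N8 is joined to C5, a carbon with one hydrogen and a formal negative charge, and C5 is joined to C6. C6 carries a methyl group and is double-bonded to C1, a methylene end. The right-hand side is a neutral five-membered ring with one nitrogen in it. Its atoms, in order round the ring, are C2, N8, C5, C6 and C1.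

The new bond on the right-hand side is C2-C1, which joins the two ends of the chain. No bond is gone outright. C2-N8 is triple on the left and double on the right. C5-C6 rises to a double bond, and C6-C1 drops to a single bond. The formal charges on N8 and C5 are gone on the right.

The changed group sits directly on C2 on both sides, an atom whose bonds change. In the difluoromethyl member, the carbon bearing the two fluorines is the atom attached to C2. In the 4-(methoxycarbonyl)phenyl member, a benzene ring carbon is attached to C2, and the ester group stands further off, at the opposite corner of that ring.

Reactants and products keep the structures optimised at B3LYP-D3(BJ)/def2-SVP, where their harmonic frequencies are computed as well; either member's reaction energy is a difference between the reactant and the product, each at its lowest located minimum: right-hand side less left-hand side; a difference of 1.0 kcal/mol or less is too close to call; above that, the lower reaction energy is the more negative or less positive one; the reaction energies compared come from the single level B3LYP-D3(BJ)/def2-SVP, for the gas phase; in the free energies the temperature is 298.15 K and each molecule is an ideal gas at 1 atm.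

In electronic energy the reaction energy of the 4-(methoxycarbonyl)phenyl member is -43.3 kcal/mol and that of the difluoromethyl member -43.5 kcal/mol; with a difference of 0.2 kcal/mol no lower member is named.

The reaction energies in free energy are -39.4 kcal/mol (the 4-(methoxycarbonyl)phenyl member) and -40.8 kcal/mol (the difluoromethyl member); the difference comes to 1.4 kcal/mol, and the lower value belongs to the difluoromethyl member.

The difference, the difluoromethyl member's reaction energy less the 4-(methoxycarbonyl)phenyl member's, is what a formal exchange would cost or give: the difluoromethyl member's reaction forwards together with the 4-(methoxycarbonyl)phenyl member's backwards.

As the kind of energy changes, the 4-(methoxycarbonyl)phenyl member's reaction energy shifts by +3.9 kcal/mol, the difluoromethyl member's by +2.7 kcal/mol; the difference reads -0.2 kcal/mol in electronic energy and -1.4 kcal/mol in free energy and so changes by 1.2 kcal/mol.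

From 98 reactions of this class 112 pairs were formed and counted: the median shift of a reaction energy is 3.9 kcal/mol in size, the median change of a difference 0.6 kcal/mol; eight in ten differences change by 1.1 kcal/mol or less; ranking is possible in electronic energy for 81 pairs: in free energy the ranking comes out the same in 78, opposite in none, too close to call in 3; this pair was itself counted.

Given a further pair from this class, no correction is applied: the difference in electronic energy is taken over in free energy, and eight times out of ten that misses by 1.1 kcal/mol or less; in 78 of the 81 ranked pairs the lower member stays the same; one reaction energy alone shifts by 3.9 kcal/mol in the median, at least double the 0.6 kcal/mol of a difference; the accuracy of the harmonic treatment is not what these counts test.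

This pair: a change of 1.2 kcal/mol in the difference, outside the 1.1 kcal/mol that covers eight pairs in ten; no ranking can be given in electronic energy; in free energy the difluoromethyl member is the lower.

How often such an estimate holds was counted on some computed cases of the class; for further cases it may hold less often.

On the same geometries the more reliable ωB97M-V/def2-TZVP gives electronic reaction energies of -51.0 kcal/mol for the 4-(methoxycarbonyl)phenyl member and -50.9 kcal/mol for the difluoromethyl member.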